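What happens to the atoms in this step, and what does it take to get there?

Let us begin with the drawing, `COc1cccc(C[S@@H+:8][Si-:5](C)C)c1>>COc1cccc(C[S:8][SiH:5](C)C)c1`. On the left, S8 carries three partners: H8, Si5 and a methylene group that leads to a benzene ring with a methoxy group on it. Si5 carries two methyl groups besides S8. S8 is drawn with a formal plus charge and Si5 with a formal minus charge. On the right, both formal charges are gone, the former H8 is bonded to Si5, and S8 keeps just Si5 and the methylene group.

As drawn, from left to right, this step is a shift of a hydrogen from sulfur to silicon in the Lewis adduct of a silylene with a single thiol molecule, the second half of the insertion into the S-H bond, computed in the gas phase.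

The drawing therefore asks for two changes: S8-H8 breaks and Si5-H8 forms. Si5-S8 is drawn as a single bond on both sides.

A note on terms: by bond order is meant the Wiberg bond order in the IAO basis, by charge the IAO charge, at B3LYP-D3(BJ)/def2-SVP.

That leaves several things the drawing cannot settle. Where does H8 stand at the saddle point between the two structures? Has one of the two bonds come further than the other? Which atom gives up electrons, and which takes them on? How high is the pass, and where does the step end?

Take the geometry. The path opens with S8-H8 measuring 1.36 Å at the reactant end of the path and closes with Si5-H8 measuring 1.50 Å at the product end of the path. The saddle point between them has Si5-H8 at 1.68 Å and S8-H8 at 1.62 Å at the transition state, and it carries a single imaginary frequency of 780i cm-1. And which bond does the stretching in that motion? Of the stretching of the two forming and breaking bonds in the imaginary mode, S8-H8 makes up 67%.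

Bond orders put the two bonds on one scale. Si5-H8 stands at 58% of its change in bond order at the transition state, and S8-H8 stands at 57% of its change in bond order. Si5-H8 and S8-H8 are about equally far along at the transition state, and the saddle point is central. The path runs in one stage. The bond joining silicon and sulfur shows Si5-S8 with a bond order of 0.65 at the transition state.

Now the electrons. Silicon carries 0.27 e on Si5 at the reactant end of the path, then 0.54 e on Si5 at the transition state. Sulfur carries 0.16 e on S8 at the reactant end of the path, then -0.11 e on S8 at the transition state. The migrating hydrogen carries 0.09 e on H8 at the reactant end of the path, then 0.04 e on H8 at the transition state.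

How high is the pass, then? Unless the sentence names something else, read every energy as free energy (harmonic, 1 atm) at ωB97M-V/def2-TZVP on geometries from B3LYP-D3(BJ)/def2-SVP in the gas phase and every barrier as measured from the reactant at its lowest located minimum. The passage of H8 from S8 to Si5 has a barrier that comes to 12.1 kcal/mol above the reactant at its lowest located minimum, in free energy (harmonic, 1 atm) at ωB97M-V/def2-TZVP//B3LYP-D3(BJ)/def2-SVP in the gas phase. And the end of the step brings a -54.8 kcal/mol reaction energy between the reactant and the product, each at its lowest located minimum, in free energy (harmonic, 1 atm) at ωB97M-V/def2-TZVP//B3LYP-D3(BJ)/def2-SVP in the gas phase.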